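`[Rh+2:3]<-1<-2<-3<-4([O:6]C(C)=[O:1])(<-[n:5]5c6c(c7c(CCCCCC7)s6)c(NN)nc5-c5[cH:4]cccn5)<-[cH-]5[cH]1[cH]2[cH]4[cH]35`

On both sides of the step the ring lying side-on stays on Rh3, and N5 of the pyrimidine ring stays on the metal as well. The thiophene fused to that pyrimidine, the saturated carbocycle fused to the thiophene and the hydrazinyl group on the pyrimidine all pass through untouched. The step reads `[Rh+2:3]<-1<-2<-3<-4([O:6]C(C)=[O:1])(<-[n:5]5c6c(c7c(CCCCCC7)s6)c(NN)nc5-c5[cH:4]cccn5)<-[cH-]5[cH]1[cH]2[cH]4[cH]35>>[Rh+2:3]1<-2<-3<-4<-5(<-[cH]6[cH]2[cH]5[cH-]3[cH]46)(<-[O:6]=C(C)[OH:1])<-[n:5]2c3sc4c(CCCCCC4)c3c(nc2-c2[c:4]1cccn2)NN`. What happens here is a carbon-hydrogen cleavage at rhodium in which a bound carboxylate takes the hydrogen. In the starting complex Rh3 bears cyclopentadienyl and acetate, and the whole is a singly charged cation, computed without a counterion. Behind both geometries and energies stands a neural network potential named OrbMol v2. The pyridine ring hangs on the pyrimidine carbon between its two nitrogens, and C4 is the pyridine carbon beside the atom that carries this link. The acetate sits on Rh3 through O6, with O1 as its free oxygen. By the drawing, Rh3-C4 and H4-O1 form, and C4-H4 breaks. The new metal-carbon bond completes a ring that runs from Rh3 through N5 and across the link between the two heterocycles to C4. O1 ends as the hydroxyl oxygen of acetic acid, which remains on Rh3 through O6. The drawing gives connections alone and leaves the geometry open. How near to the metal does C4 lie before the cleavage begins? How far has the hydrogen travelled at the top of the barrier, and along what line does it pass? Does O6 keep its place on the metal? At the start C4 touches Rh3, though the drawing shows no bond. At the saddle point Rh3-C4 comes to 2.21 Å; it is 2.55 Å in the reactant form and 2.03 Å in the product form. C4-H4 is 1.09 Å in the reactant form and 1.28 Å at the saddle; at the saddle point H4-O1 is 1.39 Å, in the product form 0.98 Å. The angle C4-H4-O1 measures 165° at the saddle, and at the saddle point the angle O6-Rh3-C4 comes to 102°. At the transition state the angle N5-Rh3-C4 is 77°, in the product form 78°. Rh3-O6 is 2.02 Å in the reactant form, 2.06 Å in the transition state and 2.15 Å in the product form. What does the passage cost, and what does it return? OrbMol v2 aims to copy ωB97M-V/def2-TZVPD, and a small network taught at this level on similar steps corrected its electronic energies. Zero-point energy is left out of the electronic energies, and a hydrogen moves in this step. Counting starts at the starting form, with gas-phase electronic energy. The cleavage passes over a barrier of 4.9 kcal/mol. One initial conformer stands behind the barrier. The barrier is counted from the form with a free carboxylate arm, not from the chelate. The step ends 15.1 kcal/mol below its start, and the profile gives 20.0 kcal/mol for the reverse step. The remaining steps of the cycle were not calculated.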